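The molecule as drawn is an open chain. An imine carbon bears an aldehyde group and a methylene link to an alkene carbon, and that alkene carbon also bears a hydroxymethyl group. The whole reaction reads `[H]/[N:7]=[C:6](\C=O)C[C:3](=C)[CH2:9][OH:8]>>[O:8]=[CH2:9].C=[C:3]1C[C:6]1(C=O)[NH2:7]`.

The products as drawn are formaldehyde and a three-membered carbon ring that bears an exocyclic methylene, an amino group and the aldehyde group. C6-C3 and N7-H8 form, while C9-C3 and O8-H8 break.

For formaldehyde and the ring compound, where the path ends, the product molecules lie side by side in one complex.

Reactant end of the path, transition state, product end: in that order, the named atoms' IAO charges, at B3LYP-D3(BJ)/def2-SVP, in e: C3 0.02, -0.08, 0.02; C9 -0.03, 0.07, 0.15; O8 -0.55, -0.51, -0.36; H8 0.33, 0.28, 0.25; N7 -0.39, -0.42, -0.55; C6 0.15, 0.16, 0.05.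

C9 is the carbon of the hydroxymethyl group, joined to the hydroxyl oxygen O8 on one side and to the alkene carbon C3 on the other. In the calculation, the largest shift toward positive charge among the named atoms on the way to the transition state is C9's: 0.10 e.

Again reactant end, transition state, product end of the path: the Wiberg orders (IAO basis, at B3LYP-D3(BJ)/def2-SVP) of the bonds that change: C6-C3 0.01, 0.48, 0.92; N7-H8 0.08, 0.76, 0.89; C9-C3 0.99, 0.46, 0.01; O8-H8 0.80, 0.13, 0.03; C9-O8 1.00, 1.51, 1.96; C6-N7 1.88, 1.32, 1.03.

O8-H8 is the hydroxyl bond at the end of the chain, and C6-C3 joins the imine carbon to the alkene carbon across the methylene link. By the computed orders, at the transition state O8-H8, which breaks, has gone through 86% of its change in bond order, the most among the bonds that form or break, and C6-C3, which forms, through 51%, the least. C9 sits next to O8-H8, bonded to its oxygen end, and next to C6-C3, bonded to C3.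

The reacting atoms C3, C9, O8, H8, N7 and C6 form a ring of six atoms at the transition state. For the passage of H8 and the closure of the carbon ring in the same step, the calculation gives a barrier in electronic energy above the minimum at the reactant end of the path at ωB97M-V/def2-TZVP//B3LYP-D3(BJ)/def2-SVP in the gas phase that comes to 73.0 kcal/mol.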